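In `COC(=O)[C@@:8]12[C@@H](C)[C@H](Cl)[C@@H:3]([CH:7]=[CH:2]1)[O:6][C:9]2=O>>COC(=O)[C:8]1=[CH:2][CH:7]=[CH:3][C@@H](Cl)[C@@H]1C.O=[C:9]=[O:6]`, the bonds you have to break are C8-C9 and C3-O6, and no new bond joins two atoms that were apart.

The step drawn here, read from left to right, is a retro-Diels-Alder loss of carbon dioxide from the bicyclic adduct of a 2-pyrone and an alkene.

What are you looking at on the left? It is a single molecule with two bridgehead carbons, C8 and C3, tied to each other by three bridges of two atoms each. One bridge is the alkene, with its double bond between C2 and C7. A second bridge is the lactone unit: C9, a carbonyl carbon, is bonded to C8, O6 is bonded to C3, and C9 and O6 are bonded to each other. The third bridge has two saturated carbons, the one on C8 bearing a methyl group and the one on C3 bearing chlorine.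

What sits at the reacting atoms? C8 bears a methyl ester group and no hydrogen, while C3, C2 and C7 bear one hydrogen each. C9 bears its carbonyl oxygen.

Now read the right side. The lactone bridge departs as carbon dioxide, in which O6-C9 rises to a double bond and C9 bears two doubly bonded oxygens. And the ring that stays behind? C8-C2 rises to a double bond, C7-C3 rises to a double bond, and C2-C7 drops to a single bond. What is new in the six-membered carbon ring is a diene running from C8 through C2 and C7 to C3, with the ester group on its C8 end.

In this class one molecule passes through the saddle point; level, geometries and harmonic frequencies: B3LYP-D3(BJ)/def2-SVP; an ideal gas, 298.15 K, 1 atm; barriers count from the reactant at its lowest located minimum. A Gibbs free energy of activation adds to the electronic barrier the changes in zero-point energy, thermal enthalpy and, times minus the temperature, entropy. In free energy the barrier of this step reads 28.0 kcal/mol, in electronic energy 31.0 kcal/mol: they differ by the correction, -3.0 kcal/mol. -0.8 kcal/mol is the entropy term by itself: translation and nearly all rotation of the single molecule carry through to the saddle point unchanged. 244 of this class's steps give a median correction of -3.0 kcal/mol; their middle four fifths span -3.5 kcal/mol to -2.6 kcal/mol; the step told here lies inside that range. For a further step of the class: its electronic barrier less 3.0 kcal/mol, margin 0.5 kcal/mol: enough in at least four of five counted steps. 31.0 kcal/mol less 3.0 kcal/mol leaves 28.0 kcal/mol; computed: 28.0 kcal/mol; the gap, 0.0 kcal/mol, lies inside the margin. B3LYP-D3(BJ)/def2-SVP puts this step's electronic barrier too low: on the same geometries ωB97M-V/def2-TZVP gives 38.2 kcal/mol.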